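The reactant `[N:3]#[C:1][C:9](N)=O` is built around the carbonyl carbon C9. That carbon carries an amino group, a doubly bonded oxygen and a cyano group, which is attached through its carbon C1. In the product `[C-:1]#[N+:3][C:9](N)=O` the same amino group and oxygen still sit on C9, but the two-atom unit is turned round, so that its nitrogen N3 is now the atom joined to C9. As drawn, N3 then bears a formal positive charge and the terminal C1 a formal negative one.

Which bonds must change for that? C9-N3 forms. C9-C1 breaks. At the transition state the reacting atoms C9, C1 and N3 form a ring of three atoms.

What would one expect from the structures alone? The forecaster pictured the two-atom unit as a stiff rod that would pivot beneath the migrating carbon. It reasoned that the two bond changes should therefore be coupled, so that they would change together and the path would run in a single stage. The forecaster thought that the amide group could steady the migrating carbon somewhat, but that parting a carbon-carbon bond should still cost a good deal. The forecaster judged the product to lie above the reactant, so the transition state should come late.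

Two conventions are needed for following the path. On the energies: energies are given in electronic energy at B3LYP-D3(BJ)/def2-SVP in the gas phase, unless something else is named, and a barrier is counted from the minimum at the reactant end of the path. On the bonding, bond orders are Wiberg bond orders in the IAO basis and charges are IAO charges.

Where do the atoms stand at the start of the stretch? The things to look at are the distance from N3 to C9 and the state of the bond to C1: at 1% of the stretch of the path in which the bonds change the electronic energy at B3LYP-D3(BJ)/def2-SVP in the gas phase is 26.0 kcal/mol above the minimum at the reactant end of the path, with C9-N3 at 2.26 Å (bond order 0.04), C9-C1 at 1.53 Å (0.88).

Where does the top of the path lie? In the calculation, the transition state comes at 44% of the stretch of the path in which the bonds change. On its position, the blind forecast that the transition state would be late does not hold: judged by how far the bond changes have come, the transition state is central.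

How high is that top? The climb comes out as a barrier of 47.4 kcal/mol in electronic energy above the minimum at the reactant end of the path at B3LYP-D3(BJ)/def2-SVP in the gas phase. A second level on the same geometry gives a barrier of 42.6 kcal/mol in electronic energy above the minimum at the reactant end of the path at ωB97M-V/def2-TZVP//B3LYP-D3(BJ)/def2-SVP in the gas phase. The blind forecast of 40.0 kcal/mol for the barrier in electronic energy above the minimum at the reactant end of the path at B3LYP-D3(BJ)/def2-SVP in the gas phase was 7.4 kcal/mol too low.

What does the molecule look like beyond the top, toward the product end? The same two contacts of C9 are the ones to inspect again: at 74% of the stretch of the path in which the bonds change the electronic energy at B3LYP-D3(BJ)/def2-SVP in the gas phase is 35.3 kcal/mol above the minimum at the reactant end of the path, with C9-N3 at 1.59 Å (bond order 0.71), C9-C1 at 2.10 Å (0.13).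

Does anything interrupt the path between its two ends? As for its shape, the blind forecast that the path would run in one stage holds: the path runs in one stage.

There remains the question of how the two bond changes are placed relative to each other. For the new bond, C9-N3 is half changed at 56% of the stretch of the path in which the bonds change. For the old one, C9-C1 is half changed at 39% of that stretch. The sequence: the blind forecast that the two bonds would change together along the path has the numbers leaning against it: they put the breaking of C9-C1 ahead of the forming of C9-N3, though not by enough on every measure for a firm call.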